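On the board we put `[H]/N=[CH:3]\C.N=[C:11]=[N:7]C=O>>[H]/N=[C:11]([NH:7]C=O)/[C:3](C)=N/[H]`, the first reaction, and `N[O:2][CH3:12].O[C:1]#[CH:9]>>N[O:2]/[C:1](O)=[CH:9]\[CH3:12]`, the second reaction. How far apart do the barriers stand, in electronic energy and in free energy, for the imine that adds its carbon-hydrogen bond across a carbodiimide and for the methoxyamine that adds its carbon-oxygen bond across hydroxyacetylene?

Let us take the first reaction molecule by molecule, with the marker in hand. On the left stands `[H]/N=[CH:3]\C`, the imine of acetaldehyde, with a hydrogen on its nitrogen. Its carbon, C3, carries three things: the double bond to that nitrogen, a methyl group and the hydrogen H3. Its partner is `N=[C:11]=[N:7]C=O`, a carbodiimide with a formyl group at one end. We read it as a chain of three atoms, nitrogen, carbon, nitrogen, with two double bonds meeting at the middle carbon, C11. The outer nitrogen holds one hydrogen and nothing else. The other nitrogen, N7, holds the formyl group, whose carbon bears an oxygen and a hydrogen of its own.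

Now we walk across the arrow. H3 leaves C3 and arrives on N7: the C3-H3 bond breaks and the N7-H3 bond forms. C3 and C11 become neighbours: the C11-C3 bond forms. The N7-C11 double bond drops to a single bond. That makes two bonds that form, one that breaks and one that loses a unit of order, and we tick them off on the board. The product is `[H]/N=[C:11]([NH:7]C=O)/[C:3](C)=N/[H]`. It holds a carbon-carbon bond that neither starting molecule had, the one between C3 and C11. Each of those two carbons keeps a double bond to a nitrogen that bears a hydrogen. C3 still has its methyl group. N7 now carries the former H3 and the formyl group, and with them it is the nitrogen of a formamide. The calculation's saddle point has the reacting atoms in a ring of four atoms: C3, H3, N7 and C11.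

We turn to the second reaction and start from its left side as well. There stands `N[O:2][CH3:12]`, methoxyamine: an amino group on the oxygen O2, and on the other side of O2 the methyl carbon C12 with its three hydrogens. Its partner is `O[C:1]#[CH:9]`, hydroxyacetylene, a two-carbon alkyne. C1 bears a hydroxyl group, C9 bears a hydrogen, and a triple bond joins them. Across the arrow the C12-O2 bond breaks. The methyl group lands on C9: the C12-C9 bond forms. The oxygen with its amino group lands on C1: the O2-C1 bond forms. The C1-C9 triple bond drops to a double bond. Again two bonds form, one breaks and one loses a unit of order. The product, `N[O:2]/[C:1](O)=[CH:9]\[CH3:12]`, is an alkene with three substituents. C1 carries the hydroxyl group and O2 with its amino group; C9 carries its hydrogen and the methyl group. The bond from O2 to the amino nitrogen stays in place, and every hydrogen ends on the atom where it began. The saddle point here also has its reacting atoms in a ring of four atoms: O2, C1, C9 and C12.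

Now the two drawings side by side. In each one a single bond of one molecule breaks, and its two ends go to the two ends of a multiple bond in the other molecule. In each one that multiple bond goes down by one unit of order, and in each one a new carbon-carbon bond stands at the end. The two part company at what travels. In the first reaction a single hydrogen atom travels, from carbon to nitrogen; in the second reaction a methyl group travels, from oxygen to carbon. They part too at the bond that is opened and the bond that is attacked: a carbon-hydrogen bond and a carbon-nitrogen double bond in the first reaction, a carbon-oxygen bond and a carbon-carbon triple bond in the second reaction. The groups that look on differ as well, a formyl group and a methyl group in the first reaction, a hydroxyl group and an amino group in the second reaction, and other differences can be read off the board besides. With both drawings in view, one or more of the bonds that form or break in the first reaction end at a hydrogen atom, in the second reaction none does; both start from two molecules and end as one; the two are paired because their electronic barriers lie within 5.0 kcal/mol, their heavy atoms within three, they share no molecule and are not of one class.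

All barriers here stand at ωB97M-V/def2-TZVP on geometries from B3LYP-D3(BJ)/def2-SVP in the gas phase; each barrier is counted from the separated molecules. Zero-point and thermal terms come from a frequency calculation at B3LYP-D3(BJ)/def2-SVP, at 298.15 K. The barrier of the first reaction, kind by kind, in kcal/mol: 66.0 (electronic energy), 64.0 (with zero-point energy), 63.3 (enthalpy), 76.0 (free energy, harmonic, 1 atm), 74.4 (free energy, low modes after Grimme, 1 M). The barrier of the second reaction, kind by kind, in kcal/mol: 65.3 (electronic energy), 65.4 (with zero-point energy), 64.5 (enthalpy), 76.6 (free energy, harmonic, 1 atm), 74.8 (free energy, low modes after Grimme, 1 M).

Each arrow on the board has two molecules on its left and one on its right. At 298.15 K a move of the standard state from 1 atm to 1 M takes 1.9 kcal/mol (RT ln 24.46) off both free-energy barriers: two molecules become one saddle point in each reaction. Apart from the standard state, the last step moves the first reaction's barrier by +0.3 and the second's by +0.1 kcal/mol: the low modes' treatment after Grimme.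

In electronic energy and in free energy (low modes after Grimme, 1 M) alike the two barriers lie within 1.0 kcal/mol of each other. Step by step, the first reaction's barrier less the second's changes by -2.1 with zero-point energy, by +0.2 on the way to enthalpy, by +0.6 on the way to free energy and by +0.2 kcal/mol in the last step: together -1.1 kcal/mol, from +0.7 kcal/mol in electronic energy to -0.4 kcal/mol in free energy (low modes after Grimme, 1 M); a plus raises the first reaction's barrier against the second's. Of the four steps zero-point energy moves the gap most; that step leads in 57 of every 100 pairs of this kind (a hydrogen at the changing bonds in one reaction alone; both from two molecules to one) drawn as this one is, computed alike, in which one step leads at all; zero-point energy and the step to free energy pull against each other. With zero-point energy the first reaction's barrier changes by -2.0 and the second reaction's by +0.1 kcal/mol: the lower step, by 2.1 kcal/mol, is the first reaction's.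

The C3-H3 bond sits in the imine molecule, on the carbon that also bears the methyl group and the double bond to nitrogen. The first reaction has seven modes above 2,500 cm-1 in the two separate molecules and six at the saddle point; the second has seven and seven; in both the first count equals the number of bonds to hydrogen atoms; in the first reaction one bond to hydrogen breaks, C3-H3, and one such mode is missing at the saddle point; in the second reaction none breaks and none is missing.

In methoxyamine the methyl carbon C12 takes its three hydrogens along on its way to C9. Looking over both drawings once more, of the two zero-point steps the modes above 2,500 cm-1 give -4.6 in the first reaction and +0.2 kcal/mol in the second, 4.8 kcal/mol apart, the lower in the first reaction; all other modes together give +2.6 in the first and -0.1 kcal/mol in the second.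

In the imine drawing H3 stands on C3 to the left of the arrow and on N7 to the right of it. With the imine and the carbodiimide on one arrow and methoxyamine and hydroxyacetylene on the other, the zero-point step is the lower where a hydrogen is among the atoms whose bonds form or break, as in 67 of 100 pairs of this kind; here every pair of the kind is counted, whichever step leads, and only the two zero-point steps are compared. Stretches of bonds to hydrogen make up the modes above 2,500 cm-1; the first reaction's saddle point has one such stretch fewer than the two separate molecules, that of the bond to hydrogen that breaks, and that stretch's zero-point energy comes off the barrier; of the 4.8 kcal/mol that the modes above 2,500 cm-1 put between the two zero-point steps, all other modes together take back 2.7 kcal/mol.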